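`c1c(NC(=O)Nc2ccc(Cl)c(c2)C(F)(F)F)ccc(/C=C/[C:7]([N:5]2[CH2:3][C@H:9]([O:4][C@H:8]([CH3:6])[CH2:2]2)[CH3:1])=[O:10])c1`

Two benzene rings and a morpholine ring make up this molecule. A urea joins the benzene rings. One of them carries a chlorine atom and a trifluoromethyl group, and the other carries an alkene that ends at the carbonyl carbon C7, which is bonded to the ring nitrogen N5 as an amide. `c1c(NC(=O)Nc2ccc(Cl)c(c2)C(F)(F)F)ccc(/C=C/[C:7]([N:5]2[CH2:3][C@H:9]([O:4][C@H:8]([CH3:6])[CH2:2]2)[CH3:1])=[O:10])c1` What happens here is a morpholine ring moving out of its chair. The ring atoms run C8-C2-N5-C3-C9-O4 and back to C8, and all of them take part in the fold. Behind both geometries and energies stands a neural network potential, OrbMol v2. The methyl groups C6 and C1 sit on C8 and C9, the two carbons beside O4, while the methylene carbons C2 and C3 flank N5, which holds the acyl carbon C7 outside the ring. The drawing leaves several matters open. How do the two methyl groups stand in the starting chair? What shape does the ring take at the end of the path? How deep is the pucker along the way? Does N5 keep its geometry, and does the amide stay in one plane as the ring folds? What does the motion cost? The answers come from one calculated path. The potential was fitted to ωB97M-V/def2-TZVPD. C6 on C8 is equatorial and C1 on C9 is axial in the starting chair. The path starts from this chair, which need not be the lower one. From the chair the ring moves to a twist-boat. The ring's puckering amplitude goes from 0.55 Å in the chair to 0.57 Å at the top of the barrier and to 0.67 Å in the twist-boat. The angle sum at N5 is about 360° in the chair, 360° at the top of the barrier and about 360° in the twist-boat. At the top of the barrier the departure from flat about N5-C7 comes to about 5°. Barriers start from the starting form, as gas-phase electronic energy, unless said otherwise. The path passes through a saddle point 7.7 kcal/mol above the start in electronic energy and carries a free energy barrier of 7.9 kcal/mol at 298 K (low modes after Grimme). The barrier is that of one initial conformer. Counted from the start, the final form is 5.0 kcal/mol higher in electronic energy. In free energy at 298 K the end lies at 4.9 kcal/mol against the start. From the twist-boat the ring faces a barrier of 2.7 kcal/mol in electronic energy for the way back. This is the first leg of a ring inversion; the way on to the other chair was not computed.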